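In `O=c1o[cH:1][cH:7][cH:6][cH:3]1`, the ring oxygen sits on C1 and the carbonyl carbon sits on C3, with C7 and C6 linking these two atoms along the other side of the ring. In `C[Si](C)(C)O[CH:4]=[CH2:8]`, C4 carries the oxygen of the trimethylsilyl ether, and C8 is a methylene end. The other side of the step is the bicyclic lactone `C[Si](C)(C)O[C@@H:4]1[C@@H:1]2OC(=O)[C@@H:3]([CH:6]=[CH:7]2)[CH2:8]1`. As drawn, from left to right, this step is a Diels-Alder reaction of a 2-pyrone with an alkene.

Which bonds are new on the product side? C3-C8 forms, and C1-C4 forms. Nothing breaks as drawn.

Which of the existing bonds change their drawn order? C8-C4 drops to a single bond. In the ring of the pyrone, C3-C6 drops to a single bond, C7-C1 drops to a single bond, and C6-C7 rises to a double bond.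

What does each reacting atom carry on the product side? C1 and C3 each hold one hydrogen and stand as the two bridgeheads, linked by three paths: through the ester group, through C7 and C6, and through C4 and C8. C4 holds one hydrogen beside the silyl ether oxygen, and C8 is a methylene link.

All energies are electronic energies in the gas phase; reaction energies are differences between the separate, relaxed molecules of the two sides; the two levels differ in how the energy is computed, not in the structures: the geometries are those of B3LYP-D3(BJ)/def2-SVP. This step's reaction energy is -25.0 kcal/mol at B3LYP-D3(BJ)/def2-SVP and -28.8 kcal/mol at ωB97M-V/def2-TZVP, a shift of -3.8 kcal/mol. Within the class, over 317 counted steps, the same change of level shifts the reaction energy by -5.2 kcal/mol in the median, by -6.4 kcal/mol to -4.2 kcal/mol in eight of ten; this step, one of those counted, lies over that span. For a further step in this class, take 5.2 kcal/mol off its reaction energy at B3LYP-D3(BJ)/def2-SVP to estimate the one at ωB97M-V/def2-TZVP; 1.2 kcal/mol is the margin, that span's farthest reach from its median; it is the shift's spread that the margin measures: how near either level comes to the true value is another matter. Worked on this step, -25.0 kcal/mol less 5.2 kcal/mol makes -30.2 kcal/mol, where ωB97M-V/def2-TZVP gives -28.8 kcal/mol; the two values lie 1.4 kcal/mol apart, outside the margin.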